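A: The drawing `COC(=O)[C@:8]12C[C@@](C)(OC)[C@H:9]([CH:6]=[CH:5]1)[O:2][C:7]2=O>>COC(=O)[C:8]1=[CH:5][CH:6]=[CH:9][C@](C)(OC)C1.O=[C:7]=[O:2]` puts an ester group on C8, and C8 is also bound to the lactone carbonyl carbon C7. C9 carries the lactone oxygen O2, and its neighbour in the ring holds a methyl and a methoxy group. C5 and C6 form the ring's double bond, which bridges C8 and C9.

B: What kind of step is that?

A: As drawn, from left to right, this step is a retro-Diels-Alder loss of carbon dioxide from the bicyclic adduct of a 2-pyrone and an alkene.

B: Which bonds change?

A: C8-C7 breaks and C9-O2 breaks. C8-C5 rises to a double bond, C6-C9 rises to a double bond, and C5-C6 drops to a single bond. O2-C7 gains double-bond character in the departing carbon dioxide.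

B: What would one look for in the structures alone?

A: The forecaster reasoned that the barrier would depend on how well the two breaking bonds could stretch in concert. It expected the ester group on C8 to lower the barrier a little by conjugating with the forming C8-C5 double bond.

B: And the energy of the whole step?

A: The forecaster reasoned that carbon dioxide would be an exceptionally stable product. It expected the conjugated diene to add to that and make the step clearly downhill in electronic energy.

B: How high is the barrier, then?

A: Barriers are counted from the reactant at its lowest located minimum; unless something else is named they are given in electronic energy, in the gas phase, at ωB97M-V/def2-TZVP//B3LYP-D3(BJ)/def2-SVP. The calculation gives a barrier of 37.6 kcal/mol in electronic energy above the reactant at its lowest located minimum at ωB97M-V/def2-TZVP//B3LYP-D3(BJ)/def2-SVP in the gas phase. The blind forecast of 30.0 kcal/mol for the barrier in electronic energy above the reactant at its lowest located minimum at ωB97M-V/def2-TZVP//B3LYP-D3(BJ)/def2-SVP in the gas phase lies 7.6 kcal/mol under the calculated value.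

B: Zero-point energy next?

A: That brings us to a barrier of 35.1 kcal/mol in electronic energy with zero-point energy above the reactant at its lowest located minimum at ωB97M-V/def2-TZVP//B3LYP-D3(BJ)/def2-SVP in the gas phase.

B: And enthalpy?

A: Here the saddle point stands at a barrier of 35.5 kcal/mol in enthalpy above the reactant at its lowest located minimum at ωB97M-V/def2-TZVP//B3LYP-D3(BJ)/def2-SVP in the gas phase.

B: What is a free energy of activation, strictly?

A: The free energy of activation is the free energy of the saddle point minus that of the reactant, with the enthalpy and the entropy term both inside it. The computed value is a barrier of 34.8 kcal/mol in free energy (harmonic, 1 atm) above the reactant at its lowest located minimum at ωB97M-V/def2-TZVP//B3LYP-D3(BJ)/def2-SVP in the gas phase.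

B: And the low modes?

A: Their treatment yields a barrier of 34.8 kcal/mol in free energy (low modes after Grimme, 1 atm) above the reactant at its lowest located minimum at ωB97M-V/def2-TZVP//B3LYP-D3(BJ)/def2-SVP in the gas phase.

B: And the standard state?

A: The harmonic route arrives at a barrier of 34.8 kcal/mol in free energy (harmonic, 1 M) above the reactant at its lowest located minimum at ωB97M-V/def2-TZVP//B3LYP-D3(BJ)/def2-SVP in the gas phase. Beside it stands a barrier of 34.8 kcal/mol in free energy (low modes after Grimme, 1 M) above the reactant at its lowest located minimum at ωB97M-V/def2-TZVP//B3LYP-D3(BJ)/def2-SVP in the gas phase.

B: Where does the step lead?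

A: The path has a reaction energy of -12.0 kcal/mol in electronic energy between the minima at the two ends of the path at ωB97M-V/def2-TZVP//B3LYP-D3(BJ)/def2-SVP in the gas phase. The geometry level has a reaction energy of -16.7 kcal/mol in electronic energy between the minima at the two ends of the path at B3LYP-D3(BJ)/def2-SVP in the gas phase. The products show a reaction energy of -7.8 kcal/mol in electronic energy between the separate, relaxed molecules of the two sides at ωB97M-V/def2-TZVP//B3LYP-D3(BJ)/def2-SVP in the gas phase. The blind forecast of -15.0 kcal/mol for the reaction energy in electronic energy between the separate, relaxed molecules of the two sides at ωB97M-V/def2-TZVP//B3LYP-D3(BJ)/def2-SVP in the gas phase lies 7.2 kcal/mol under the calculated value.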